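In `COC(=O)[C@H]1[C@H](C(F)(F)F)[C@@H:1]2[CH:8]=[CH:5][C@H:6]1[N:9]=[N:3]2>>COC(=O)[C@H]1[C@H](C(F)(F)F)[CH:1]=[CH:8][CH:5]=[CH:6]1.[N:9]#[N:3]`, the reacting carbons C1 and C6 each carry one hydrogen, and neither bears a substituent of its own. The neighbour of C1 on the saturated side is a ring carbon with a trifluoromethyl group; the neighbour of C6 on that side is a ring carbon with a methyl ester group, and these two substituted carbons are bonded to each other. C1 and C6 are linked by three paths: through those two carbons, through C8 and C5, which share a double bond, and through N3 and N9, which share a double bond as well, with N3 on C1 and N9 on C6. C8 and C5 each carry one hydrogen. The bonds C6-N9 and N3-C1 break, and the nitrogen pair leaves as dinitrogen, with N9-N3 raised to a triple bond. C8-C5 drops to a single bond, and C1-C8 and C6-C5 each rise to a double bond. The carbon product is a six-membered ring holding two double bonds. Each atom that held nitrogen now bears a hydrogen and a doubly bonded carbon neighbour. 49 reactions that we have computed ourselves make up a card (the numbers of one class's reactions, counted together) of this reaction's class: each is, as drawn, a retro-Diels-Alder loss of dinitrogen from the bridged adduct of an azine and an alkene or allene; without exception they start from the adduct of 3-methyl-1,2,4,5-tetrazine, pyridazine or a 1,2,4-triazine, and a monosubstituted alkene, an (E)-1,2-disubstituted alkene, a 1,1-disubstituted or trisubstituted alkene, or a cyclopropene; they have 14 to 17 non-hydrogen atoms in all. The level is ωB97M-V/def2-TZVP//B3LYP-D3(BJ)/def2-SVP in the gas phase, the energies are electronic, and a barrier counts from the minimum at the reactant end of the path. From 9.3 kcal/mol to 12.3 kcal/mol run the middle eight tenths of the card's barriers; the median of all is 11.2 kcal/mol. With each member left out in turn, the median of the others misses its barrier by 1.3 kcal/mol on the mean and comes within two kcal/mol for 88% of them. The card's estimate for this reaction, made without it, comes to 11.2 kcal/mol. Calculated, this reaction's barrier is 9.3 kcal/mol. Among the card's barriers this one lies at the lower edge of the span that holds eight of ten, within 0.1 kcal/mol of that end. The estimate came out 1.9 kcal/mol too high, a miss larger than the card's mean error of 1.3 kcal/mol. For the two breaking bonds the card keeps two counts: one of the shorter and one of the longer in each reaction; at the saddle point, for the shorter breaking bond (C6-N9 here) the card's middle eight tenths run from 1.77 Å to 1.82 Å, the card's estimate is 1.80 Å, the calculated length 1.81 Å; for the longer breaking bond (N3-C1 here) the card's middle eight tenths run from 1.81 Å to 1.86 Å, the card's estimate is 1.83 Å, the calculated length 1.82 Å.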